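`CS[C:5](=[S:2])[O:4][CH2:3][CH2:9]CC#N`

Question: which bonds change in the step drawn below, between which atoms, and what barrier does it have? As drawn, C5 carries three heteroatoms: a doubly bonded S2, a singly bonded O4 and the sulfur of a methylsulfanyl group. O4 links C5 to C3, a methylene carbon, and C3 is joined to C9, a second methylene carbon, whose two hydrogens include H9 and whose remaining substituent is a cyanomethyl group. The whole step reads `CS[C:5](=[S:2])[O:4][CH2:3][CH2:9]CC#N>>CS[C:5]([SH:2])=[O:4].N#CC[CH:9]=[CH2:3]`. The step drawn here, read from left to right, is a Chugaev elimination. The reactant `CS[C:5](=[S:2])[O:4][CH2:3][CH2:9]CC#N` is a neutral xanthate ester, one open-chain molecule with a carbon-sulfur double bond at one end of the reacting atoms and a cyano group at the end of its chain. Six atoms take part: S2, C5, O4, C3, C9 and H9. S2 is a terminal atom in the reactant and bears no hydrogen there. H9 passes from C9 to S2: the H9-S2 bond forms and the H9-C9 bond breaks. The C3-O4 bond breaks as well, and the one molecule parts into two. C9-C3 rises to a double bond, O4-C5 rises to a double bond, and C5-S2 drops to a single bond. At the saddle point the reacting atoms form a ring of six atoms, running from H9 through S2, C5, O4, C3 and C9 and back to H9. The new carbon-carbon double bond stands in `[CH2:3]=[CH:9]CC#N`, a terminal alkene with the cyanomethyl group on C9; the new carbonyl and thiol groups stand on C5 in `CSC(=O)S`, which keeps the methylsulfanyl group. Geometries from B3LYP-D3(BJ)/def2-SVP; on them electronic energies in the gas phase, barriers from the reactant at its lowest located minimum. This step's barrier is 41.0 kcal/mol at B3LYP-D3(BJ)/def2-SVP and 38.7 kcal/mol at B3LYP-D3(BJ)/def2-TZVP: it moves by -2.3 kcal/mol. The class's own record, 73 steps computed alike: a median move of -1.6 kcal/mol, eight of ten from -2.3 kcal/mol to -0.9 kcal/mol: this step lies at the lower edge of that span. In eight of ten or more of these steps the class's median, added to the barrier at B3LYP-D3(BJ)/def2-SVP, gave the barrier at B3LYP-D3(BJ)/def2-TZVP to within 0.7 kcal/mol: on a next step of the class computed alike allow for that much. For this step too the sum came within the allowance: 39.4 kcal/mol, 0.7 kcal/mol from its barrier at B3LYP-D3(BJ)/def2-TZVP; without the median added the miss is 2.3 kcal/mol; this step is one of the 73 steps counted.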